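Student: What has to happen to the bonds in `C[C:7](=[O:10])[C:4](c1ccncc1)=[C:3]=[O:1].C[C:2]#[C:6]C>>C[c:7]1[o:10][c:2](C)[c:6](C)[c:3](=[O:1])[c:4]1-c1ccncc1`?

Tutor: Two bonds have to be made, O10-C2 and C3-C6, and four drawn bonds change their order. The step drawn here, read from left to right, is a [4+2] cycloaddition of an alpha-oxoketene with an alkyne to a 4H-pyran-4-one. Let us take the two molecules in turn and read them off the drawing. The oxoketene, `C[C:7](=[O:10])[C:4](c1ccncc1)=[C:3]=[O:1]`, holds a chain of four atoms that matter here: O10, C7, C4 and C3. O10 is double-bonded to C7, C7 is single-bonded to C4, and C4 is double-bonded to C3. C3 has two neighbours, C4 and O1, with a double bond to each. Beyond the chain, C7 carries a methyl group, and C4 carries a pyridine ring, joined through the ring carbon opposite its nitrogen. The alkyne, `C[C:2]#[C:6]C`, is symmetric as drawn: C2 and C6 are joined by a triple bond, and each carries one methyl group.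

Now look at the two ends of the chain, O10 and C3. O10 takes C2 and C3 takes C6, so the alkyne bridges the chain. C2-C6 drops to a double bond. O10-C7 drops to a single bond. C7-C4 rises to a double bond. C4-C3 drops to a single bond. Nothing is broken outright: every atom stays joined to the neighbours it had. The product, `C[c:7]1[o:10][c:2](C)[c:6](C)[c:3](=[O:1])[c:4]1-c1ccncc1`, holds a new six-membered ring of O10, C2, C6, C3, C4 and C7, in which O10 is now bonded to C2 and C7, and C3 bears the carbonyl oxygen O1.

Both barriers are electronic energies in the gas phase, counted from the separated molecules, on geometries from B3LYP-D3(BJ)/def2-SVP. 15.1 kcal/mol at B3LYP-D3(BJ)/def2-SVP, 21.0 kcal/mol at ωB97M-V/def2-TZVP: this step's barrier moves by +5.9 kcal/mol between the two. Eight of ten of the 47 steps of its class computed alike show a move between +6.1 kcal/mol and +8.3 kcal/mol, with a median of +7.3 kcal/mol: this step lies under the lower end of that span. For a next step of this class computed alike: add the class's median to the barrier at B3LYP-D3(BJ)/def2-SVP and allow for 1.2 kcal/mol: so near the sum came to the barrier at ωB97M-V/def2-TZVP in eight of ten or more of these steps. For this step the sum did not come within the allowance: 22.4 kcal/mol, 1.4 kcal/mol from its barrier at ωB97M-V/def2-TZVP.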